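The forecaster could see the two drawn structures, the list of bonds that change and the method to be used; it could see no geometry, no bond order and no energy. The reactant `[O-]C=[C+:8][NH:5][CH3:6]` is drawn with a positive formal charge on C8 and a negative one on the oxygen. C8 is bonded to N5, and N5 carries the methyl carbon C6 with its hydrogen H6. The product `O=C[C@@H:8]1[NH:5][CH2:6]1` is one molecule, a ring of three atoms made of C8, N5 and C6, with an aldehyde group on C8. Between the two drawings C6-H6 breaks, C8-H6 forms and C8-C6 forms.

The forecaster reasoned that the charges of the reactant are delocalised and that this stabilisation would be given up when C8 becomes tetrahedral. It thought the methyl carbon should be a poor source of the migrating hydrogen. It argued that the angle at N5 would have to be compressed severely while the hydrogen bridges the two carbons. The nitrogen was thought to help by keeping C6 and C8 near each other, and the forecaster judged that the carbonyl group would make the product reasonably stable. In the forecaster's view none of this would reduce the cost of the bridged arrangement, and the barrier should therefore be high. For the geometry the forecaster pictured a ring only partly closed, with C8-C6 expected to be well stretched. It expected H6 to sit roughly between the two carbons. The forecaster concluded that the transition state would be central, since it thought that both the ring closure and the hydrogen transfer would be partial there.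

The data set of Grambow, Pattanaik and Green gives the saddle point and the energies at ωB97X-D3/def2-TZVP: electronic energies with zero-point energy in the gas phase, each side as the set optimised it. Ours, at B3LYP-D3(BJ)/def2-SVP on the set's geometries, are the bond orders (Wiberg, IAO basis), the IAO charges and any energy named at that level. The set checked that the motion of the imaginary mode fits the bonds that change, and it reports no path followed down from the saddle point. In the set the step runs the other way round, from the side told here as the product; the barrier at the set's level is counted from the set's own energies of the saddle point and of the side told here as the reactant.

At the saddle point the reacting atoms C6, H6 and C8 form a ring of three atoms. The breaking bond comes out as C6-H6 at 1.09 Å in the reactant and as C6-H6 at 1.15 Å at the transition state. The new bond to hydrogen is found as C8-H6 at 1.58 Å, against C8-H6 at 1.08 Å in the product. The blind forecast of 1.35 Å for C8-H6 at the transition state was 0.23 Å too short. The optimised saddle point has C8-C6 at 1.85 Å, set beside C8-C6 at 1.49 Å in the product. For this carbon-carbon distance, the blind forecast of 2.05 Å for C8-C6 at the transition state was 0.20 Å too long.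

The bond orders describe the same picture: the saddle point shows C6-H6 with a bond order of 0.72, C8-H6 with a bond order of 0.19 and C8-C6 with a bond order of 0.36. Expressed as shares of the whole change, C6-H6 has made 25% of its change in bond order, and C8-H6 has made 20% of its change in bond order. C8-C6 has made 37% of its change in bond order. On average the three forming and breaking bonds stand at 27% of their change in bond order. On the position of the saddle point between the two sides: the blind forecast that the transition state would be central does not hold: the transition state is early.

The energies remain. The step has a reaction energy of -21.7 kcal/mol. The way back meets a reverse barrier above the product that comes to 75.4 kcal/mol. In the forward direction the calculation gives a barrier above the reactant that comes to 53.7 kcal/mol. The blind forecast of 46.0 kcal/mol for the barrier was 7.7 kcal/mol too low.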